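`C[C@@H:7]1[CH2:8][C:9](=O)[O:5]1>>C[CH:7]=[CH2:8].O=[C:9]=[O:5]`

`CCC[C@H:7]1[CH2:8][C:9](=O)[O:5]1>>CCC[CH:7]=[CH2:8].O=[C:9]=[O:5]`

Each of the two reactions drawn here, read from left to right, is a loss of carbon dioxide from a beta-lactone ([2+2] cycloreversion to an alkene).

Both reactions start from the same kind of molecule, a cyclic ester with a four-membered ring. That ring runs from C7 through C8 and C9 to O5 and closes back on C7, and C9 also carries a carbonyl oxygen outside the ring. In the methyl member and the propyl member alike, the C8-C9 bond breaks and the C7-O5 bond breaks. The C8-C7 bond rises to a double bond, and the O5-C9 bond rises to a double bond. No new bond forms between atoms that start apart. The one group that differs is the substituent on C7: a methyl group in the methyl member, a propyl group in the propyl member. It sits directly on a reacting atom, the carbon that loses its bond to O5. Each reaction gives carbon dioxide, built from C9, O5 and the carbonyl oxygen, and an alkene whose double bond joins C7 and C8: propene from the methyl member, and pentene, with its double bond at the chain end, from the propyl member.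

Both members' barriers are counted from the reactant at its lowest located minimum; a gap is called only where it is larger than 1.0 kcal/mol; each structure is the one optimised in the gas phase, with the solvent model added by a single-point calculation; every barrier below is an electronic energy at B3LYP-D3(BJ)/def2-SVP. The barriers in the gas phase are 37.1 kcal/mol for the methyl member and 36.0 kcal/mol for the propyl member; the propyl member's is the lower by 1.1 kcal/mol. In a conductor-like polarizable continuum model of toluene the barrier is 35.7 kcal/mol for the methyl member and 34.5 kcal/mol for the propyl member: the propyl member has the lower barrier, by 1.2 kcal/mol. Between the gas phase and the conductor-like model of toluene the two barriers move by -1.4 kcal/mol (the methyl member) and -1.5 kcal/mol (the propyl member); the gap between the two, counted as the propyl member's barrier less the methyl member's, changes from -1.1 kcal/mol to -1.2 kcal/mol, by 0.1 kcal/mol. Taking the counted pairs of the class together, 196 pairs of 106 reactions, barriers move by 2.2 kcal/mol in the median, gaps by 0.8 kcal/mol, each taken without its sign; in eight of ten pairs the gap moves by 1.6 kcal/mol at most; the order that is called in the gas phase, in 151 pairs, stands in the conductor-like model of toluene in 145, is turned round in none and is too close to call in 6; this pair is among those counted. As for a further pair of this class, the gap in the conductor-like model of toluene is estimated as the gap in the gas phase, plus or minus 1.6 kcal/mol in eight cases of ten; against a gap's 0.8 kcal/mol, a barrier's own median move is 2.2 kcal/mol: twice as much or more; how true the continuum model is lies outside these numbers. This pair's own move of the gap, 0.1 kcal/mol, lies within the 1.6 kcal/mol that covers eight cases of ten; the pair's order holds: the propyl member has the lower barrier in the gas phase and in the conductor-like model of toluene.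

How often such an estimate holds was counted on some computed cases of the class; for further cases it may hold less often.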